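`COc1cccc[c:5]1[O:8]/[C:4](C)=[N:6]/C`

The reacting carbon C5 belongs to a benzene ring, and the ring carbon next to it carries a methoxy group. C5 also bears O8, which links the ring to C4. C4 carries a methyl group and is drawn with a double bond to N6, and N6 carries a methyl group of its own. The atoms O8, C4 and N6 thus form a chain, with the ring attached at one end and a methyl group at the other. The step is drawn as `COc1cccc[c:5]1[O:8]/[C:4](C)=[N:6]/C>>COc1cccc[c:5]1[N:6](C)[C:4](C)=[O:8]`. The step drawn here, read from left to right, is a Chapman rearrangement. On the right-hand side N6 bears the ring, its methyl group and C4, while C4 keeps its methyl group and carries O8 as a carbonyl oxygen. C5-N6 forms and C5-O8 breaks, so the ring passes from oxygen to nitrogen. In the drawing, C4-N6 drops to a single bond and O8-C4 rises to a double bond.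

The saddle point of this step raises three questions. How high does it lie? From which point on the path is its height counted? And how does the number depend on the level of theory, with the geometries kept? The level is ωB97M-V/def2-TZVP//B3LYP-D3(BJ)/def2-SVP in the gas phase and the energies are given in electronic energy, unless something else is named; a barrier is counted from the reactant at its lowest located minimum. The step has to cross a barrier in electronic energy above the reactant at its lowest located minimum at ωB97M-V/def2-TZVP//B3LYP-D3(BJ)/def2-SVP in the gas phase that comes to 42.3 kcal/mol. The count can also begin at the minimum at the reactant end of the path, a starting point of its own. From there the step has a barrier in electronic energy above the minimum at the reactant end of the path at ωB97M-V/def2-TZVP//B3LYP-D3(BJ)/def2-SVP in the gas phase that comes to 42.3 kcal/mol.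

For the level of theory, the geometries stay as they are and only the energy is evaluated anew. The barrier in electronic energy above the reactant at its lowest located minimum in the gas phase, always with the saddle point and the minima on both sides as optimised at B3LYP-D3(BJ)/def2-SVP, comes to 41.6 kcal/mol at B3LYP-D3(BJ)/def2-SVP, 41.9 kcal/mol at B3LYP/6-31G(d), 44.5 kcal/mol at M06-2X/6-311+G(d,p), 45.5 kcal/mol at M06-2X/6-31G(d) and 42.3 kcal/mol at ωB97M-V/def2-TZVP. Each of these levels can then be held against the level of the geometries themselves. In one comparison, going from B3LYP-D3(BJ)/def2-SVP to B3LYP/6-31G(d)//B3LYP-D3(BJ)/def2-SVP, in electronic energy in the gas phase, moves the barrier, counted from the reactant at its lowest located minimum, by 0.3 kcal/mol, which counts as about the same. In a second, going from B3LYP-D3(BJ)/def2-SVP to M06-2X/6-311+G(d,p)//B3LYP-D3(BJ)/def2-SVP, in electronic energy in the gas phase, raises the barrier, counted from the reactant at its lowest located minimum, by 2.9 kcal/mol. In a third, going from B3LYP-D3(BJ)/def2-SVP to M06-2X/6-31G(d)//B3LYP-D3(BJ)/def2-SVP, in electronic energy in the gas phase, raises the barrier, counted from the reactant at its lowest located minimum, by 3.9 kcal/mol.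

What remains is where the step leads. The step has a reaction energy of -19.1 kcal/mol in electronic energy between the minima at the two ends of the path at B3LYP-D3(BJ)/def2-SVP in the gas phase. It also has a reaction energy of -18.2 kcal/mol in electronic energy between the minima at the two ends of the path at ωB97M-V/def2-TZVP//B3LYP-D3(BJ)/def2-SVP in the gas phase.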